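`CC[C:3](O)=[O:1].C[CH2:9][CH:2](C)[NH2:8]`

The bonds to sort out are C9-C3, H8-O1, C2-C9 and N8-H8, in this reaction: `CC[C:3](O)=[O:1].C[CH2:9][CH:2](C)[NH2:8]>>[H]/[N:8]=[CH:2]\C.CC[C:3](O)([OH:1])[CH2:9]C`. A class here gathers steps in which the same bonds change; in this step a carbon-carbon bond forms, a hydrogen-oxygen bond forms, a carbon-carbon bond breaks, a hydrogen-nitrogen bond breaks, a carbon-nitrogen single bond becomes a double bond and a carbon-oxygen double bond becomes a single bond; its fellow members are steps that start from two molecules, from a public data set, recomputed here. Membership goes by the changing bonds and by which of them share an atom, not by what else the molecules bear; the largest member has 10 non-hydrogen atoms.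

Notes on the drawing. The left-hand molecule is propanoic acid: its carboxyl carbon C3 bears an ethyl group, a hydroxyl group and the doubly bonded O1. Its partner is a primary amine on a four-carbon chain, with the amino nitrogen N8 on C2. Besides N8, C2 bears a methyl group, one hydrogen and C9, which is the methylene carbon of an ethyl group. N8 bears H8 and one further hydrogen. Neither molecule carries a formal charge.

Now the changes. C2-C9 breaks, and C9, with its methyl group, forms the new bond C9-C3. N8-H8 breaks and H8-O1 forms. C2-N8 rises to a double bond, and C3-O1 drops to a single bond. At the saddle point the reacting atoms C2, C9, C3, O1, H8 and N8 form a ring of six atoms.

The amine's carbon chain is cut between C2 and C9: two of its carbons end up in a small imine, and the other two extend the acid's three carbons into a five-carbon chain. In the imine, N8 is doubly bonded to C2 and bears one hydrogen. The other product is a diol: C3 now bears two hydroxyl groups, one of them O1 with the former H8, and two ethyl groups.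

In this class two molecules meet at the saddle point; its barriers here are measured from the separated molecules, at B3LYP-D3(BJ)/def2-SVP, on that level's own geometries and harmonic frequencies, each gas ideal at 1 atm, 298.15 K. Three terms lead from the electronic barrier to the free energy of activation: zero-point energy, thermal enthalpy, and minus the temperature times the entropy, each as a change. In electronic energy the barrier is 73.4 kcal/mol, in free energy 83.3 kcal/mol: this step's correction comes to +9.9 kcal/mol. +12.3 kcal/mol is the entropy term by itself: where two molecules moved and turned freely, one unit does so at the saddle point, and the rest has become vibration. The class is counted over 92 steps: their median correction is +11.3 kcal/mol, and four in five of them fall between +9.6 kcal/mol and +12.6 kcal/mol; the step told here lies inside that range. An estimate for a further step of the class: its electronic barrier and 11.3 kcal/mol on top, give or take 1.7 kcal/mol; at least four counted steps in five bear that out. Checked on this step itself: 84.7 kcal/mol from the rule, 83.3 kcal/mol from the calculation, a distance of 1.4 kcal/mol, inside the margin. On the same geometries the more reliable ωB97M-V/def2-TZVP gives this step an electronic barrier of 84.0 kcal/mol.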